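In `[H]/N=C(/O)[CH2:1][CH:2](C=O)[NH2:9]>>O=C[C-:2]=[NH2+:9].[H]/N=C(/O)[CH3:1]`, C1-H2 forms. C2-H2 breaks, and C2-C1 breaks. A carbon-hydrogen bond forms, a carbon-carbon bond breaks, a carbon-hydrogen bond breaks and a carbon-nitrogen single bond becomes a double bond: this step and the other members of its class, steps that start from one molecule, taken from two public data sets and computed anew, share this pattern of bonds. Of a structure only the changing bonds, and which of them have an atom in common, decide on membership; 10 non-hydrogen atoms is the largest member's size. The reactant `[H]/N=C(/O)[CH2:1][CH:2]([NH2:9])C=O` is one open-chain molecule of four carbon atoms. At one end of the chain stands a carbon that bears a hydroxy group and a doubly bonded imine nitrogen with its hydrogen. C1, a methylene carbon, joins that end to C2. Besides its bond to C1, C2 carries H2, the amino nitrogen N9 and a formyl group. As drawn, N9 is a neutral nitrogen with two hydrogens and a single bond to C2. C2-N9 rises to a double bond. At the saddle point, C1, C2 and H2 are the three atoms of the ring of reacting atoms, and N9 lies outside it. Two molecules result. In `[H]/N=C(\[CH3:1])O`, C1 is a methyl carbon with the former H2 as its third hydrogen. In `[NH2+:9]=[C-:2]C=O`, C2 has two neighbours, the formyl carbon and N9, and bears a formal negative charge, while N9 bears a formal positive charge on the new double bond. The two barriers are taken from the minimum at the reactant end of the path; one level serves throughout, B3LYP-D3(BJ)/def2-SVP, for geometries and harmonic frequencies too; free energies are for an ideal gas at 1 atm, 298.15 K; in this class one molecule passes through the saddle point. From electronic to Gibbs free energy a barrier adds three changes: zero-point energy, thermal enthalpy, and entropy times minus the temperature. This step's barrier: 61.5 kcal/mol in electronic energy, 56.4 kcal/mol in free energy; the correction is -5.1 kcal/mol. -0.7 kcal/mol is the entropy term by itself: translation and nearly all rotation of the single molecule carry through to the saddle point unchanged. 89 steps counted for the class: a median correction of -5.5 kcal/mol, four in five between -6.4 kcal/mol and -4.3 kcal/mol; this step's correction lies inside that range. Taking 5.5 kcal/mol off the electronic barrier of each of these steps gave the one in free energy to within 1.2 kcal/mol in at least four cases in five: the margin to keep. What the median correction gives here, 56.0 kcal/mol, misses the computed 56.4 kcal/mol by 0.4 kcal/mol: inside the margin. On the same geometries the more reliable ωB97M-V/def2-TZVP gives this step an electronic barrier of 70.1 kcal/mol.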